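`[cH:5]1[cH:10][n:11][n:2][cH:9][n:4]1.C[C:8](C)=[CH2:1]>>C[C:8]1(C)[C@H:10]2[CH:5]=[N:4][C@H:9]([N:2]=[N:11]2)[CH2:1]1`

`[cH:5]1[cH:10][n:11][n:2][cH:9][n:4]1.CS[C:8](C)=[CH2:1]>>CS[C@:8]1(C)[C@H:10]2[CH:5]=[N:4][C@H:9]([N:2]=[N:11]2)[CH2:1]1`

The pair shown is made of two reactions of a single class: each time, from left to right as drawn, a Diels-Alder reaction of an azine with an alkene or allene.

The single change between the two structures: the methyl member carries two methyl groups on C8, and in the methylthio member one of these is a methylthio group, attached through its sulfur. The left-hand side of each reaction holds the same six-membered azine, with three carbons and three nitrogens in the ring, plus a separate alkene with a methylene end. The right-hand side of each holds one bicyclic molecule. Its bridgeheads are C9 and C10, and three two-atom bridges link them: C5 and N4, N2 and N11, C1 and C8. For both members, C10-C8 and C9-C1 are new bonds, and no pair of atoms bonded on the left-hand side comes apart on the right-hand side. C8-C1 drops to a single bond. N11-N2 rises to a double bond, and so does C5-N4. C10-N11, N2-C9, C5-C10 and C9-N4 are ring bonds of the azine on the left-hand side and single bonds on the right-hand side. The changed group sits directly on C8, an atom whose bonds change: on the left-hand side C8 is an alkene carbon, on the right-hand side a ring carbon bonded to bridgehead C10.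

Lower means more negative or less positive, and a lower member is named only where the two differ by more than 1.0 kcal/mol; reactants and products keep their gas-phase structures, and the solvent model is applied to these in a single-point calculation; neither the kind of energy nor the level changes: each number is an electronic reaction energy at B3LYP-D3(BJ)/def2-SVP; a reaction energy is, for both members, the difference between the separate, relaxed molecules of the two sides, left-hand side subtracted from right-hand side.

In the gas phase, -13.7 kcal/mol is computed as the reaction energy of the methyl member, -11.2 kcal/mol as that of the methylthio member; the two differ by 2.5 kcal/mol, with the methyl member the lower.

In a conductor-like polarizable continuum model of acetonitrile the reaction energy of the methyl member is -12.8 kcal/mol and that of the methylthio member -9.4 kcal/mol, so that the methyl member lies 3.4 kcal/mol lower.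

Subtracting the methyl member's reaction energy from the methylthio member's gives the energy of a formal exchange: the methylthio member's reaction forwards, the methyl member's backwards.

The step from the gas phase to the conductor-like model of acetonitrile changes the reaction energy of the methyl member by +0.9 kcal/mol and that of the methylthio member by +1.8 kcal/mol; that takes the difference from +2.5 kcal/mol to +3.4 kcal/mol: a change of 0.9 kcal/mol.

Within the class (319 counted pairs from 277 reactions), by size, reaction energies shift by 1.5 kcal/mol in the median and differences change by 0.7 kcal/mol; eight in ten differences change by no more than 1.3 kcal/mol; for the 233 pairs that can be ranked in the gas phase, the ranking in the conductor-like model of acetonitrile is the same in 207, reversed in none and too close to call in 26; this pair was itself counted for the class.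

Looking ahead to the next pair of this class, take the difference as it stands in the gas phase and use that value in the conductor-like model of acetonitrile: eight pairs out of ten stay within 1.3 kcal/mol; in 207 of the 233 ranked pairs the lower member stays the same; for a single reaction energy the median shift is 1.5 kcal/mol: at least twice a difference's 0.7 kcal/mol; the 1.3 kcal/mol reflects how the differences scatter, not how accurate the continuum model is.

The rule, applied to this pair, misses by 0.9 kcal/mol, within the 1.3 kcal/mol allowed; the ranking is the same both times: the methyl member lies lower in the gas phase and in the conductor-like model of acetonitrile.

How often such an estimate holds was counted on some computed cases of the class; for further cases it may hold less often.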